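`C[C:7]#[N+:9][N-:2]/[CH:1]=[N:4]/c1cccc([N+](=O)[O-])c1`

I read this drawing the way I read any substrate: what hangs on each reacting atom. C7 carries a methyl group and is drawn with a triple bond to N9. N9 holds the formal positive charge, and N2 next to it holds the formal negative charge. C1 bears one hydrogen and sits between N2 and N4. N4 carries an aryl ring, a phenyl with a nitro group meta to the nitrogen, and is drawn with a double bond to C1. Written out with labels, the reaction is `C[C:7]#[N+:9][N-:2]/[CH:1]=[N:4]/c1cccc([N+](=O)[O-])c1>>C[c:7]1[n:9][n:2][cH:1][n:4]1-c1cccc([N+](=O)[O-])c1`. As drawn, from left to right, this step is a ring closure of an N-imidoyl nitrile imine to a 4H-1,2,4-triazole.

Reading along the chain on the left, the atoms run C7, N9, N2, C1, N4, so the two ends of that chain are C7 and N4. The one bond drawn as new is C7-N4, and it closes the ring. The triazole on the right is a ring of five atoms. N2-C1, single on the left, gains double-bond character. C1-N4, double on the left, drops to a single bond. C7-N9 is triple on the left and a ring bond on the right. The methyl group and the nitrophenyl ring stay attached, and neither changes a bond of its own in the drawing.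

The drawing leaves open where the energy peaks on the way, how high that peak stands and how much energy the closed ring gives back. For the numbers that come, energies are given in electronic energy at B3LYP-D3(BJ)/def2-SVP in the gas phase and a barrier is counted from the minimum at the reactant end of the path, unless something else is named. For the bonds, by bond order is meant the Wiberg bond order in the IAO basis.

The path runs in one stage. Where does the transition state lie? The transition state comes at 16% of the stretch of the path in which the bonds change. The bond to watch is C7-N4, the new one. 16% into the stretch of the path in which the bonds change, the electronic energy at B3LYP-D3(BJ)/def2-SVP in the gas phase stands at 6.3 kcal/mol above the minimum at the reactant end of the path; C7-N4 is 2.44 Å long (bond order 0.19).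

How high is the barrier? The calculation finds a 6.3 kcal/mol barrier at B3LYP-D3(BJ)/def2-SVP in the gas phase, in electronic energy, above the minimum at the reactant end of the path. A second method on the same geometry yields a 5.0 kcal/mol barrier at ωB97M-V/def2-TZVP//B3LYP-D3(BJ)/def2-SVP in the gas phase, in electronic energy, above the minimum at the reactant end of the path.

How far has the bond change come at the transition state? Judged by how far the bond change has come at the transition state, 12% (under 40% early, over 60% late), the transition state is early; the per cent of the stretch says where it lies on the way, which is another measure.

The next point to read is again C7-N4, the bond between the two chain ends. 48% into the stretch of the path in which the bonds change, the electronic energy at B3LYP-D3(BJ)/def2-SVP in the gas phase stands at 1.6 kcal/mol above the minimum at the reactant end of the path; C7-N4 is 2.07 Å long (bond order 0.51). The point at 48% of that stretch is not the path's end: its energy stands 47.4 kcal/mol above the minimum at the product end of the path. Overall, the calculation gives a reaction energy of -45.8 kcal/mol at B3LYP-D3(BJ)/def2-SVP in the gas phase, in electronic energy, between the minima at the two ends of the path. On the same geometries the more reliable ωB97M-V/def2-TZVP gives this step a reaction energy of -53.5 kcal/mol.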